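`C[C@:9]1(CC#N)[CH:8]=[CH:3][O:2]1`

The bonds that have to be made and broken all lie among O2, C3, C8 and C9 in `C[C@:9]1(CC#N)[CH:8]=[CH:3][O:2]1>>C/[C:9](CC#N)=[CH:8]\[CH:3]=[O:2]`. As drawn, from left to right, this step is a four-electron ring opening of a 2H-oxete. The reactant is built on a four-membered ring of one oxygen and three carbons. O2 is joined to C3 and to C9 by single bonds, C3 and C8 share the double bond of the ring, and C8 is joined to C9 by a single bond. C3 and C8 each carry one hydrogen and no other substituent. C9 carries no hydrogen: outside the ring it bears a methyl group and a cyanomethyl group. C9 is a stereocentre as drawn. A methylene carbon stands between C9 and the cyano group, and that carbon and the cyano group keep all their bonds. O2-C9 breaks, so the ring opens. No new bond joins two atoms that stood apart in the reactant; the remaining changes are changes of bond order. O2-C3 rises to a double bond, C8-C9 rises to a double bond, and C3-C8 drops to a single bond. The product is an open-chain unsaturated aldehyde. O2 is now bonded to C3 alone, as the carbonyl oxygen, and C3 keeps its hydrogen. C9 has lost its stereocentre and bears the methyl and cyanomethyl groups on a new carbon-carbon double bond. As drawn, the methyl group stands cis to C3 across that double bond, and the cyanomethyl group stands trans to it. Both barriers are electronic energies in the gas phase, counted from the reactant at its lowest located minimum, on geometries from B3LYP-D3(BJ)/def2-SVP. This step's barrier reads 27.5 kcal/mol at B3LYP-D3(BJ)/def2-SVP and 31.0 kcal/mol at ωB97M-V/def2-TZVP, a move by +3.5 kcal/mol. In its class, 206 steps computed alike, the same change comes to +3.3 kcal/mol in the median and to between +2.5 kcal/mol and +4.7 kcal/mol in eight of ten: this step lies inside that span. For a next step of this class computed alike: add the class's median to the barrier at B3LYP-D3(BJ)/def2-SVP and allow for 1.4 kcal/mol: so near the sum came to the barrier at ωB97M-V/def2-TZVP in eight of ten or more of these steps. For this step the sum is 30.8 kcal/mol and the barrier at ωB97M-V/def2-TZVP 31.0 kcal/mol: 0.2 kcal/mol apart, within the allowance.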